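The forecaster had a drawing to work from: the structures of both molecules, the bonds that change, the level, the medium and what was asked. It had no energy, no length and no charge from the calculation.

The drawing shows `[Cl:9][C:1][Cl:4].COC(=O)[C:2]1=[CH:5]CCCC1=O>>COC(=O)[C@:2]12C(=O)CCC[C@H:5]1[C@:1]2([Cl:9])[Cl:4]`. As drawn, from left to right, this step is an addition of a singlet carbene to an alkene (cyclopropanation). Partner A is `[Cl:9][C:1][Cl:4]`, which bears C1, Cl4 and Cl9, and partner B is `COC(=O)[C:2]1=[CH:5]CCCC1=O`, which bears C2 and C5.

Take partner B as drawn. It is a six-membered ring with a ketone in it and a double bond between C2 and C5. C2 carries the ester group and is also bonded to the ketone carbon, so two carbonyl groups hang on that one atom. C5 carries one hydrogen and a methylene neighbour. Partner A brings a single carbon, C1, which bears only its two chlorines as drawn. Counting bonds, C1 needs two more to reach four, and C2 and C5 supply them. So C1-C2 and C1-C5 form, and C2-C5 drops to a single bond. Neither carbonyl group is on the list of bonds that change. In the product a three-membered ring is fused to the six-membered ring.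

The forecaster reasoned that both carbonyl groups pulled electrons out of the double bond. It thought an electrophilic carbene would be slowed by such an alkene. It expected a real barrier from the complex for that reason. The forecaster judged C2 to be shielded by its two carbonyl neighbours and C5 to be open. It reasoned that the lone pair of the carbene would go for C5. It expected C1-C5 to be the shorter of the two new bonds at the transition state and C1-C2 to stay clearly longer. The forecaster concluded that both bonds would still be long at that point and that the transition state would lie early on the path.

How high is the step? For the energies, what follows is free energy (low modes after Grimme, 1 M) at ωB97M-V/def2-TZVP on geometries from B3LYP-D3(BJ)/def2-SVP in the gas phase wherever nothing else is named, with each barrier counted from the complex of the two partners. The calculation gives a 5.8 kcal/mol barrier in free energy (low modes after Grimme, 1 M) above the complex of the two partners at ωB97M-V/def2-TZVP//B3LYP-D3(BJ)/def2-SVP in the gas phase. The blind forecast of 14.0 kcal/mol for the barrier in free energy (low modes after Grimme, 1 M) above the complex of the two partners at ωB97M-V/def2-TZVP//B3LYP-D3(BJ)/def2-SVP in the gas phase lies 8.2 kcal/mol over the calculated value. Past the saddle point comes a -51.5 kcal/mol reaction energy in free energy (low modes after Grimme, 1 M) between the minima at the two ends of the path at ωB97M-V/def2-TZVP//B3LYP-D3(BJ)/def2-SVP in the gas phase.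

What does it cost to bring the two molecules into shape? Here the electronic distortion energy of partner B at B3LYP-D3(BJ)/def2-SVP in the gas phase, 2.2 kcal/mol, is larger than that of partner A, 0.1 kcal/mol. Set against that stands an electronic interaction energy of -9.8 kcal/mol between the two distorted partners at the transition state at B3LYP-D3(BJ)/def2-SVP in the gas phase.

Now the two new bonds at the saddle point. The optimised structure has C1-C5 measuring 2.27 Å at the transition state. The forecast of 2.15 Å for C1-C5 is 0.12 Å shorter than the calculated value and counts as a hit. The other new bond comes in with C1-C2 measuring 2.69 Å. The forecast of 2.55 Å for C1-C2 is 0.14 Å shorter than the calculated value and counts as a hit. For scale, the finished three-membered ring has C1-C5 measuring 1.50 Å at the product end of the path and C1-C2 measuring 1.51 Å.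

Next, the frontier orbitals of the two partners. The gap from the HOMO of partner B to the LUMO of partner A at B3LYP-D3(BJ)/def2-SVP, 3.3 eV, is smaller than the gap from the HOMO of partner A to the LUMO of partner B at B3LYP-D3(BJ)/def2-SVP, 5.2 eV.

How much charge has crossed between the partners by the top of the climb? Bond orders are Wiberg bond orders in the IAO basis and charges are IAO charges, at B3LYP-D3(BJ)/def2-SVP. In the calculation, partner A has taken up 0.07 e of charge at the transition state, and partner B has given up 0.07 e of charge at the transition state.

What about the bonds themselves? The two new ones appear as C1-C5 with a bond order of 0.25 at the transition state and C1-C2 with a bond order of 0.18. The old double bond appears as C2-C5 with a bond order of 1.52. On partner A the two carbon-chlorine bonds appear as Cl9-C1 with a bond order of 1.22 and C1-Cl4 with a bond order of 1.25.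

How far have the two new bonds come? C1-C5 has covered 23% of the way to its product bond order, and C1-C2 has covered 16% of the way to its product bond order. The two forming bonds have made 19% of their change in bond order on average. The blind forecast that the transition state would be early holds: this is an early transition state.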